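We start with what sits on the reacting atoms of `CC[C:4](=[O:7])/[CH:1]=[C:8](/C)[O:5][C:9](=O)C1CC1>>CC/[C:4]([O:7][C:9](=O)C1CC1)=[CH:1]/[C:8](C)=[O:5]`. On the left, C4 carries an ethyl group and a double bond to O7. C8 carries a methyl group and O5, and C1 bears one hydrogen and links C4 to C8 through a double bond to C8. O5 is bonded to C9, and C9 carries its own carbonyl oxygen and a cyclopropyl ring. On the right of the arrow, C9 sits on O7, and O5 is a carbonyl oxygen on C8.

Reading across the arrow, O7-C9 forms and O5-C9 breaks. C4-C1 rises to a double bond, and C8-O5 rises to a double bond as well. O7-C4 drops to a single bond, and C1-C8 drops to a single bond.

The step drawn here, read from left to right, is a 1,5-shift of an acyl group between the two oxygens of an enol ester of a 1,3-dicarbonyl compound.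

The forecaster judged the two oxygens to be so alike that bond breaking and bond forming should advance together. It reasoned that the transition state should then stand midway between the two ends of the path. The forecaster argued for one smooth stage through a single saddle point, with no distinct tetrahedral intermediate. For the height of the barrier, the forecaster reasoned that the acyl carbon would have to pyramidalize and that the conjugation would be partly disrupted. The delocalized bridge would lower that cost somewhat.

Now we walk along the path, and we need two conventions on the board. Barriers are counted from the minimum at the reactant end of the path; unless something else is named they are given in electronic energy, in the gas phase, at B3LYP-D3(BJ)/def2-SVP. For the bonds, by bond order is meant the Wiberg bond order in the IAO basis, by charge the IAO charge.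

Let us keep our eyes on C9 and on its two oxygens, O5 and O7. 1% into the stretch of the path in which the bonds change, the electronic energy at B3LYP-D3(BJ)/def2-SVP in the gas phase stands at 3.7 kcal/mol above the minimum at the reactant end of the path; O7-C9 is 2.38 Å long (bond order 0.06), O5-C9 is 1.41 Å long (0.91).

Where does the transition state lie? The transition state lies at 50% of the stretch of the path in which the bonds change. Around C9, 50% into the stretch of the path in which the bonds change, the electronic energy at B3LYP-D3(BJ)/def2-SVP in the gas phase stands at 14.3 kcal/mol above the minimum at the reactant end of the path; O7-C9 is 1.72 Å long (bond order 0.49), O5-C9 is 1.72 Å long (0.49).

At 50% of that stretch the path is not yet at its end: the energy there lies 13.7 kcal/mol above the minimum at the product end of the path. The calculation gives a 0.6 kcal/mol reaction energy in electronic energy between the minima at the two ends of the path at B3LYP-D3(BJ)/def2-SVP in the gas phase.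

So how high is the saddle point? The climb to it comes out as a barrier of 14.3 kcal/mol in electronic energy above the minimum at the reactant end of the path at B3LYP-D3(BJ)/def2-SVP in the gas phase. Beside it stands a barrier of 15.5 kcal/mol in electronic energy above the minimum at the reactant end of the path at ωB97M-V/def2-TZVP//B3LYP-D3(BJ)/def2-SVP in the gas phase. The blind forecast of 29.0 kcal/mol for the barrier in electronic energy above the minimum at the reactant end of the path at B3LYP-D3(BJ)/def2-SVP in the gas phase was 14.7 kcal/mol too high.

On the place of the saddle point, the blind forecast that the transition state would be central holds: judged by how far the bond changes have come, the transition state is central.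

Do O5-C9 and O7-C9 change one after the other, or in the same stretch? At the transition state, O5-C9 and O7-C9 are about equally far along. O5-C9 is half changed at 50% of the stretch of the path in which the bonds change, and O7-C9 is half changed at 51% of that stretch. The blind forecast that the two bonds would change together along the path holds: along the path O5-C9 and O7-C9 change together.

As for the shape of the whole path, the forecast that the path would run in one stage holds: along the path the bonds change in one stage.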